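Read as drawn, `CS[C:9](=[S:6])[O:3][CH2:5][CH2:1]c1cccc(C#N)c1>>CS[C:9]([SH:6])=[O:3].N#Cc1cccc([CH:1]=[CH2:5])c1` places the ester oxygen O3 between the thiocarbonyl carbon C9 and the methylene carbon C5, and C9 also bears S6 and a methylthio group. Beside C5 stands C1, which carries H1 and an aryl ring with a cyano group in the meta position. The H1-S6 bond forms while the H1-C1 and C5-O3 bonds break. C1-C5 rises to a double bond, O3-C9 rises to a double bond and C9-S6 drops to a single bond. At the transition state the reacting atoms form a ring of six atoms.

The step drawn here, read from left to right, is a Chugaev elimination.

The forecaster reasoned that the benzylic position of C1 should trim the barrier of a concerted fragmentation of this type. It reasoned that the new carbonyl and the gain in conjugation would largely offset the bonds lost, and it expected a slightly uphill reaction energy.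

Unless something else is named, an energy here is an electronic energy at ωB97M-V/def2-TZVP on geometries from B3LYP-D3(BJ)/def2-SVP in the gas phase and a barrier is counted from the reactant at its lowest located minimum. For this step the calculation gives a 44.6 kcal/mol barrier in electronic energy above the reactant at its lowest located minimum at ωB97M-V/def2-TZVP//B3LYP-D3(BJ)/def2-SVP in the gas phase. The blind forecast of 33.0 kcal/mol for the barrier in electronic energy above the reactant at its lowest located minimum at ωB97M-V/def2-TZVP//B3LYP-D3(BJ)/def2-SVP in the gas phase came out 11.6 kcal/mol too low.

The kind of energy can now be varied at the one saddle point. Zero-point energy brings a 39.5 kcal/mol barrier in electronic energy with zero-point energy above the reactant at its lowest located minimum at ωB97M-V/def2-TZVP//B3LYP-D3(BJ)/def2-SVP in the gas phase. Enthalpy brings a 39.7 kcal/mol barrier in enthalpy above the reactant at its lowest located minimum at ωB97M-V/def2-TZVP//B3LYP-D3(BJ)/def2-SVP in the gas phase. Free energy appears as a 39.0 kcal/mol barrier in free energy (harmonic, 1 atm) above the reactant at its lowest located minimum at ωB97M-V/def2-TZVP//B3LYP-D3(BJ)/def2-SVP in the gas phase. The treatment of low modes after Grimme gives each vibration an entropy between that of a harmonic oscillator and that of a free rotor, closer to the rotor the softer the vibration, while zero-point energy and enthalpy stay harmonic. With that treatment the entry is a 39.2 kcal/mol barrier in free energy (low modes after Grimme, 1 atm) above the reactant at its lowest located minimum at ωB97M-V/def2-TZVP//B3LYP-D3(BJ)/def2-SVP in the gas phase. The other standard state brings a 39.0 kcal/mol barrier in free energy (harmonic, 1 M) above the reactant at its lowest located minimum at ωB97M-V/def2-TZVP//B3LYP-D3(BJ)/def2-SVP in the gas phase and a 39.2 kcal/mol barrier in free energy (low modes after Grimme, 1 M) above the reactant at its lowest located minimum at ωB97M-V/def2-TZVP//B3LYP-D3(BJ)/def2-SVP in the gas phase.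

The level of theory is the next thing to vary, on unchanged geometries. The barrier in electronic energy above the reactant at its lowest located minimum in the gas phase, always with the saddle point and the minima on both sides as optimised at B3LYP-D3(BJ)/def2-SVP, comes to 39.2 kcal/mol at B3LYP-D3(BJ)/def2-SVP, 38.1 kcal/mol at B3LYP/6-31G(d), 46.2 kcal/mol at M06-2X/def2-TZVP, 39.7 kcal/mol at PBE0-D3(BJ)/def2-TZVP and 44.6 kcal/mol at ωB97M-V/def2-TZVP. To begin, with B3LYP-D3(BJ)/def2-SVP as the reference, B3LYP/6-31G(d)//B3LYP-D3(BJ)/def2-SVP gives a barrier, counted from the reactant at its lowest located minimum, that is 1.1 kcal/mol lower, in electronic energy in the gas phase. Next, with B3LYP-D3(BJ)/def2-SVP as the reference, M06-2X/def2-TZVP//B3LYP-D3(BJ)/def2-SVP gives a barrier, counted from the reactant at its lowest located minimum, that is 7.0 kcal/mol higher, in electronic energy in the gas phase. Then, with B3LYP-D3(BJ)/def2-SVP as the reference, PBE0-D3(BJ)/def2-TZVP//B3LYP-D3(BJ)/def2-SVP moves the barrier, counted from the reactant at its lowest located minimum, by no more than 0.5 kcal/mol, in electronic energy in the gas phase: the two values count as about the same.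

Other media come last for the barrier. At B3LYP-D3(BJ)/def2-SVP, in electronic energy, a conductor-like polarizable continuum model of acetonitrile in place of the gas phase lowers the barrier, counted from the reactant at its lowest located minimum, by 1.3 kcal/mol, and at B3LYP-D3(BJ)/def2-SVP, in electronic energy, the SMD (solvation model based on density) continuum model of acetonitrile in place of the gas phase lowers the barrier, counted from the reactant at its lowest located minimum, by 1.1 kcal/mol. At B3LYP-D3(BJ)/def2-SVP, in electronic energy, a conductor-like polarizable continuum model of toluene in place of the gas phase moves the barrier, counted from the reactant at its lowest located minimum, by 0.7 kcal/mol: the two values count as about the same, and at B3LYP-D3(BJ)/def2-SVP, in electronic energy, the SMD (solvation model based on density) continuum model of toluene in place of the gas phase moves the barrier, counted from the reactant at its lowest located minimum, by 0.4 kcal/mol: the two values count as about the same.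

The step leads on to its products. The path ends with a reaction energy that comes to 6.2 kcal/mol in electronic energy between the minima at the two ends of the path at ωB97M-V/def2-TZVP//B3LYP-D3(BJ)/def2-SVP in the gas phase. The geometry's own level has a reaction energy that comes to 5.2 kcal/mol in electronic energy between the minima at the two ends of the path at B3LYP-D3(BJ)/def2-SVP in the gas phase. The products apart show a reaction energy that comes to 12.2 kcal/mol in electronic energy between the separate, relaxed molecules of the two sides at ωB97M-V/def2-TZVP//B3LYP-D3(BJ)/def2-SVP in the gas phase. The blind forecast of 6.0 kcal/mol for the reaction energy in electronic energy between the separate, relaxed molecules of the two sides at ωB97M-V/def2-TZVP//B3LYP-D3(BJ)/def2-SVP in the gas phase came out 6.2 kcal/mol too low.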